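`CS[C:1](=[S:4])[O:5][C:7](C)(Cc1ccco1)[CH3:3]>>CS[C:1]([SH:4])=[O:5].C[C:7](Cc1ccco1)=[CH2:3]`

`CS[C:1](=[S:4])[O:5][C:7](C)(CCOC(C)=O)[CH3:3]>>CS[C:1]([SH:4])=[O:5].CC(=O)OCC[C:7](C)=[CH2:3]`

The two reactions shown share their class: either one, taken from left to right as drawn, is a Chugaev elimination.

The 2-furyl member and the acetoxymethyl member share the same named atoms: C1, H3, C3, S4, O5 and C7. In each, the left-hand side is one molecule. C1 carries a methylthio group, is doubly bonded to S4 and singly bonded to O5, and O5 is bonded to C7, a carbon that also holds the methyl carbon C3 with its hydrogen H3, a second methyl group and a side chain. The right-hand side of each is two molecules. One has C1 with its methylthio group, a single bond to S4, which bears the former H3, and a double bond to O5. The other is an alkene with C3 and C7 as its doubly bonded carbons. The new bond is H3-S4. H3-C3 and C7-O5 break. C3-C7 rises to a double bond, O5-C1 rises to a double bond, and C1-S4 drops to a single bond. The one changed group stands at the end of the side chain: the 2-furyl group in the 2-furyl member, the acetoxymethyl group in the acetoxymethyl member. On both sides of each reaction, one methylene carbon lies between that group and C7, so the group stands on no atom whose bonds change and next to none.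

Reactants and products keep the structures optimised at B3LYP-D3(BJ)/def2-SVP, where their harmonic frequencies are computed as well; right-hand side less left-hand side, taken between the separate, relaxed molecules of the two sides: that is either member's reaction energy; the four reaction energies are computed at B3LYP-D3(BJ)/def2-SVP for the gas phase; a difference of 1.0 kcal/mol or less is too close to call; above that, the lower reaction energy is the more negative or less positive one; free energy is meant at 298.15 K, with each molecule as an ideal gas at 1 atm; one molecule ends as two in both reactions: translation and rotation are gained at the cost of vibration, a gain of entropy that the free energy counts and the electronic energy does not.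

Taken in electronic energy, the reaction energy is 17.4 kcal/mol in the 2-furyl member's case and 16.2 kcal/mol in the acetoxymethyl member's, so that the acetoxymethyl member lies 1.2 kcal/mol lower.

The reaction energies in free energy are -1.3 kcal/mol (the 2-furyl member) and -3.1 kcal/mol (the acetoxymethyl member): a difference of 1.8 kcal/mol, and the acetoxymethyl member lies lower.

The acetoxymethyl member's reaction energy less the 2-furyl member's equals the energy of an exchange on paper, in which the acetoxymethyl member's reaction runs forwards and the 2-furyl member's backwards.

The step from electronic energy to free energy changes the reaction energy of the 2-furyl member by -18.7 kcal/mol and that of the acetoxymethyl member by -19.3 kcal/mol; with its sign, the difference is -1.2 kcal/mol before and -1.8 kcal/mol after the change, 0.6 kcal/mol apart.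

Within the class (124 counted pairs from 141 reactions), 0.6 kcal/mol is the median size of a difference's change, 18.4 kcal/mol that of a reaction energy's shift; in eight pairs out of ten the change is 1.0 kcal/mol or less; 96 pairs can be ranked in electronic energy, and in free energy the ranking is unchanged in 85, reversed in none and lost, as too close, in 11; this pair was itself counted for the class.

For one more pair from the class, take the difference in free energy to be its value in electronic energy: within 1.0 kcal/mol of that value eight times out of ten; in 85 of the 96 ranked pairs the lower member stays the same; single reaction energies are shifted at least twice as much, 18.4 kcal/mol against 0.6 kcal/mol in the median; agreement between the two settings is counted; the accuracy of the harmonic treatment is a separate matter.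

For this pair the rule is off by 0.6 kcal/mol, a miss within the 1.0 kcal/mol that covers eight pairs in ten; the ranking is the same both times: the acetoxymethyl member lies lower in electronic energy and in free energy.

How often such an estimate holds was counted on some computed cases of the class; for further cases it may hold less often.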